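`C[CH:4]=[CH2:2].O=[CH:8][NH:5]O`

The bonds to be made are C4-C8 and C2-N5 and the bond to be broken is N5-C8, as drawn in `C[CH:4]=[CH2:2].O=[CH:8][NH:5]O>>C[C@@H:4]([CH:8]=O)[CH2:2][NH:5]O`. In this step a carbon-carbon bond forms, a carbon-nitrogen bond forms, a carbon-nitrogen bond breaks and a carbon-carbon double bond becomes a single bond; the steps of its class, steps that start from two molecules, taken from a public data set and computed anew, all share this pattern of bonds between the same elements. Membership goes by the changing bonds and by which of them share an atom, not by what else the molecules bear; the largest member has 10 non-hydrogen atoms.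

One partner is propene, `[CH2:2]=[CH:4]C`. Its double bond runs between C4 and C2. C4 carries the methyl group and one hydrogen, and C2 is the methylene end with two hydrogens. The other partner, `O=[CH:8][NH:5]O`, is a formamide with a hydroxyl group on nitrogen. C8 is the formyl carbon: it carries a doubly bonded oxygen and one hydrogen, and its single bond goes to N5. N5 carries one hydrogen and the hydroxyl group. N5-C8 breaks, and the two fragments add across the alkene: C8 bonds to C4, and N5 bonds to C2. C4-C2 drops to a single bond. At the saddle point the reacting atoms C4, C2, N5 and C8 stand in a ring of four atoms. What is new in the product, `C[C@@H:4]([CH:8]=O)[CH2:2][NH:5]O`, is an open chain: C4 now bears the formyl group beside its methyl group and its hydrogen, and is a stereocentre as drawn, while C2 bears the hydroxyamino nitrogen.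

Counted from the separated molecules: electronic energies, gas phase, geometries from B3LYP-D3(BJ)/def2-SVP throughout. This step's barrier reads 49.2 kcal/mol at M06-2X/def2-TZVP and 48.7 kcal/mol at ωB97M-V/def2-TZVP, a move by -0.5 kcal/mol. In its class, 217 steps computed alike, the same change comes to -0.9 kcal/mol in the median and to between -2.0 kcal/mol and +0.2 kcal/mol in eight of ten: this step lies inside that span. Here the allowance outweighs the class's median move, -0.9 kcal/mol; what carries over to a next step computed alike is the barrier at M06-2X/def2-TZVP plus the class's median, with an allowance of 1.1 kcal/mol, as an estimate of the barrier at ωB97M-V/def2-TZVP: the sum lay that near in eight of ten or more of the steps counted. This step's own barriers, 49.2 kcal/mol at M06-2X/def2-TZVP and 48.7 kcal/mol at ωB97M-V/def2-TZVP, differ by 0.5 kcal/mol; with the median added the sum reads 48.3 kcal/mol and misses by 0.4 kcal/mol: within the allowance. This step is itself among the 217 steps counted.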